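`N#CC/[CH:5]=[S+:8]/[O-:1].FC(F)(F)[C:3]#[CH:4]`

A trifluoromethyl group sits on C3 of the alkyne and a hydrogen on C4, while a cyanomethyl group and a hydrogen sit on C5. C5 is doubly bonded to the positively charged S8, and S8 carries the negatively charged O1. The reaction as drawn is `N#CC/[CH:5]=[S+:8]/[O-:1].FC(F)(F)[C:3]#[CH:4]>>N#CC[C@@H:5]1[S:8][O:1][CH:4]=[C:3]1C(F)(F)F`. As drawn, from left to right, this step is a 1,3-dipolar cycloaddition of a sulfine (a thiocarbonyl oxide) to an alkyne. C5-C3 and O1-C4 are the two new bonds, C5-S8 drops to a single bond and C3-C4 drops to a double bond. The ring of the product holds five atoms.

From the structures one would expect the trifluoromethyl group to pull electron density out of the alkyne and to lower its empty orbital. The forecaster judged the cyanomethyl group only mildly withdrawing, so the dipole should keep a reasonably high filled orbital. The main interaction should then run from that filled orbital to the empty orbital of the alkyne. The forecaster reasoned that a soft, weakly bound dipole would distort easily. The pairing should therefore be facile. The forecaster reasoned that two pi bonds would give way to two new sigma bonds. The weak sulfur-oxygen single bond of the product should trim the energy released, but the overall balance should stay strongly negative.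

What follows is electronic energy at ωB97M-V/def2-TZVP on geometries from B3LYP-D3(BJ)/def2-SVP in the gas phase wherever nothing else is named, with each barrier counted from the separated molecules. The climb to the saddle point comes out as a barrier of 16.4 kcal/mol in electronic energy above the separated molecules at ωB97M-V/def2-TZVP//B3LYP-D3(BJ)/def2-SVP in the gas phase. The blind forecast of 13.0 kcal/mol for the barrier in electronic energy above the separated molecules at ωB97M-V/def2-TZVP//B3LYP-D3(BJ)/def2-SVP in the gas phase lies 3.4 kcal/mol under the calculated value.

The same saddle point can be quoted in other kinds of energy. The next step along that line brings a barrier of 17.5 kcal/mol in electronic energy with zero-point energy above the separated molecules at ωB97M-V/def2-TZVP//B3LYP-D3(BJ)/def2-SVP in the gas phase. Then comes a barrier of 17.0 kcal/mol in enthalpy above the separated molecules at ωB97M-V/def2-TZVP//B3LYP-D3(BJ)/def2-SVP in the gas phase. For comparison, going from electronic energy to enthalpy at B3LYP-D3(BJ)/def2-SVP in the gas phase moves the barrier, counted from the separated molecules, by 0.6 kcal/mol, which counts as about the same. The free energy enters with a barrier of 29.5 kcal/mol in free energy (harmonic, 1 atm) above the separated molecules at ωB97M-V/def2-TZVP//B3LYP-D3(BJ)/def2-SVP in the gas phase. On the geometry's own method, going from electronic energy to free energy (harmonic, 1 atm) at B3LYP-D3(BJ)/def2-SVP in the gas phase raises the barrier, counted from the separated molecules, by 13.0 kcal/mol.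

The treatment of low modes after Grimme places the entropy of each vibration between that of a harmonic oscillator and that of a free rotor, nearer the rotor the softer the vibration, and it leaves zero-point energy and enthalpy harmonic. This treatment yields a barrier of 30.4 kcal/mol in free energy (low modes after Grimme, 1 atm) above the separated molecules at ωB97M-V/def2-TZVP//B3LYP-D3(BJ)/def2-SVP in the gas phase. The alternative standard state appears in a barrier of 27.6 kcal/mol in free energy (harmonic, 1 M) above the separated molecules at ωB97M-V/def2-TZVP//B3LYP-D3(BJ)/def2-SVP in the gas phase. Both changes together appear in a barrier of 28.5 kcal/mol in free energy (low modes after Grimme, 1 M) above the separated molecules at ωB97M-V/def2-TZVP//B3LYP-D3(BJ)/def2-SVP in the gas phase.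

The method is the remaining variable. Across the methods, with the saddle point and the minima on both sides kept as optimised at B3LYP-D3(BJ)/def2-SVP, the barrier in electronic energy above the separated molecules in the gas phase comes to 5.6 kcal/mol at B3LYP-D3(BJ)/def2-SVP, 12.6 kcal/mol at B3LYP/6-31G(d), 10.5 kcal/mol at M06-2X/6-311+G(d,p), 19.2 kcal/mol at ωB97X-D/def2-TZVP and 16.4 kcal/mol at ωB97M-V/def2-TZVP. Set against B3LYP-D3(BJ)/def2-SVP, B3LYP/6-31G(d)//B3LYP-D3(BJ)/def2-SVP raises the barrier, counted from the separated molecules, by 7.0 kcal/mol, both in electronic energy in the gas phase. In the same comparison, set against B3LYP-D3(BJ)/def2-SVP, M06-2X/6-311+G(d,p)//B3LYP-D3(BJ)/def2-SVP raises the barrier, counted from the separated molecules, by 5.0 kcal/mol, both in electronic energy in the gas phase. Likewise, set against B3LYP-D3(BJ)/def2-SVP, ωB97X-D/def2-TZVP//B3LYP-D3(BJ)/def2-SVP raises the barrier, counted from the separated molecules, by 13.6 kcal/mol, both in electronic energy in the gas phase.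

The step leads on to the ring. The path has a reaction energy of -57.1 kcal/mol in electronic energy between the minima at the two ends of the path at ωB97M-V/def2-TZVP//B3LYP-D3(BJ)/def2-SVP in the gas phase. The geometry's method has a reaction energy of -67.5 kcal/mol in electronic energy between the minima at the two ends of the path at B3LYP-D3(BJ)/def2-SVP in the gas phase. The two sides have a reaction energy of -62.8 kcal/mol in electronic energy between the separate, relaxed molecules of the two sides at ωB97M-V/def2-TZVP//B3LYP-D3(BJ)/def2-SVP in the gas phase. The blind forecast of -40.0 kcal/mol for the reaction energy in electronic energy between the separate, relaxed molecules of the two sides at ωB97M-V/def2-TZVP//B3LYP-D3(BJ)/def2-SVP in the gas phase lies 22.8 kcal/mol over the calculated value.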